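In the step `Clc1ccc([C:2]#[N+:4][S-:1])cc1.C[Se][CH:5]=[CH2:9]>>C[Se][C@H:5]1[S:1][N:4]=[C:2](c2ccc(Cl)cc2)[CH2:9]1`, a para-chlorophenyl ring sits on C2, next to N4, and S1 stands at the end of the chain. S1 bears the formal negative charge and N4 the formal positive one. On the alkene, a methylseleno group sits on C5, and C9 is a bare methylene end. Two bonds form, C2-C9 and S1-C5. The product holds a five-membered ring. The step drawn here, read from left to right, is a 1,3-dipolar cycloaddition of a nitrile sulfide to an alkene.

The forecaster judged the dipole to be fragile and high in energy. The forecaster reasoned that the selenium donor would raise the highest occupied orbital of the alkene, and that charge developing on C5 would stabilise the transition state. The barrier should therefore lie below that of a plain alkene. The reaction should also be strongly downhill, since two sigma bonds would replace two pi bonds as the linear array bends. The carbon-sulfur bond was thought to be weaker than a carbon-oxygen bond, so the release should fall a little short of that for the oxygen analogue.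

For what follows, energies are given in electronic energy at ωB97M-V/def2-TZVP//B3LYP-D3(BJ)/def2-SVP in the gas phase, unless something else is named, and a barrier is counted from the separated molecules. The calculation finds a barrier in electronic energy above the separated molecules at ωB97M-V/def2-TZVP//B3LYP-D3(BJ)/def2-SVP in the gas phase that comes to 8.9 kcal/mol. The blind forecast of 10.0 kcal/mol for the barrier in electronic energy above the separated molecules at ωB97M-V/def2-TZVP//B3LYP-D3(BJ)/def2-SVP in the gas phase was 1.1 kcal/mol too high, which counts as a hit.

The same saddle point can be quoted in other kinds of energy. Zero-point energy gives a barrier in electronic energy with zero-point energy above the separated molecules at ωB97M-V/def2-TZVP//B3LYP-D3(BJ)/def2-SVP in the gas phase that comes to 9.6 kcal/mol. Enthalpy brings a barrier in enthalpy above the separated molecules at ωB97M-V/def2-TZVP//B3LYP-D3(BJ)/def2-SVP in the gas phase that comes to 9.4 kcal/mol. Free energy yields a barrier in free energy (harmonic, 1 atm) above the separated molecules at ωB97M-V/def2-TZVP//B3LYP-D3(BJ)/def2-SVP in the gas phase that comes to 21.4 kcal/mol. The treatment of low modes after Grimme gives each vibration an entropy between that of a harmonic oscillator and that of a free rotor, closer to the rotor the softer the vibration, while zero-point energy and enthalpy stay harmonic. That treatment yields a barrier in free energy (low modes after Grimme, 1 atm) above the separated molecules at ωB97M-V/def2-TZVP//B3LYP-D3(BJ)/def2-SVP in the gas phase that comes to 22.6 kcal/mol. A change of standard state leads to a barrier in free energy (harmonic, 1 M) above the separated molecules at ωB97M-V/def2-TZVP//B3LYP-D3(BJ)/def2-SVP in the gas phase that comes to 19.5 kcal/mol. With the low modes treated as just described, this standard state gives a barrier in free energy (low modes after Grimme, 1 M) above the separated molecules at ωB97M-V/def2-TZVP//B3LYP-D3(BJ)/def2-SVP in the gas phase that comes to 20.7 kcal/mol.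

The count can also begin at the minimum that the two partners form at the reactant end of the path. From there the calculation places a barrier in electronic energy above the complex of the two partners at ωB97M-V/def2-TZVP//B3LYP-D3(BJ)/def2-SVP in the gas phase that comes to 15.6 kcal/mol. The free-energy counterpart is a barrier in free energy (harmonic, 1 M) above the complex of the two partners at ωB97M-V/def2-TZVP//B3LYP-D3(BJ)/def2-SVP in the gas phase that comes to 17.9 kcal/mol.

Now the far side of the saddle point. The step has a -53.8 kcal/mol reaction energy in electronic energy between the separate, relaxed molecules of the two sides at ωB97M-V/def2-TZVP//B3LYP-D3(BJ)/def2-SVP in the gas phase. The blind forecast of -44.0 kcal/mol for the reaction energy in electronic energy between the separate, relaxed molecules of the two sides at ωB97M-V/def2-TZVP//B3LYP-D3(BJ)/def2-SVP in the gas phase was 9.8 kcal/mol too high. The path has a -45.8 kcal/mol reaction energy in electronic energy between the minima at the two ends of the path at ωB97M-V/def2-TZVP//B3LYP-D3(BJ)/def2-SVP in the gas phase. The geometry level gives a -36.0 kcal/mol reaction energy in electronic energy between the minima at the two ends of the path at B3LYP-D3(BJ)/def2-SVP in the gas phase.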